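`CC(C)O[C@@H:8]1[C:9](C)=[CH:6][S:2]1>>CC(C)O/[CH:8]=[C:9](\C)[CH:6]=[S:2]`

`C[C:9]1=[CH:6][S:2][C@H:8]1C1CC1>>C/[C:9]([CH:6]=[S:2])=[CH:8]\C1CC1`

The two reactions shown share their class: either one, taken from left to right as drawn, is a four-electron ring opening of a 2H-thiete.

The isopropoxy member and the cyclopropyl member share one skeleton and one set of bond changes. In both, the left-hand side is a four-membered ring of one sulfur and three carbons, and the right-hand side is an open chain. On the left, S2-C8 closes the ring and C6-C9 is the double bond. On the right, S2-C8 is gone and S2 stands at the end of the chain. S2-C6 rises to a double bond, C9-C8 rises to a double bond, and C6-C9 drops to a single bond. The one group that is changed stands on C8: an isopropoxy group, bound through its oxygen, in the isopropoxy member, and a cyclopropyl group, bound through a ring carbon, in the cyclopropyl member. On each side, the group therefore sits directly on an atom whose bonds change: on the left, on the ring carbon bonded to S2; on the right, on the chain carbon double-bonded to C9.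

The four reaction energies are computed at B3LYP-D3(BJ)/def2-SVP for the gas phase; neither kind of energy has structures of its own: structures and harmonic frequencies are those of B3LYP-D3(BJ)/def2-SVP; a difference of 1.0 kcal/mol or less is too close to call; above that, the lower reaction energy is the more negative or less positive one; right-hand side less left-hand side, taken between the reactant and the product, each at its lowest located minimum: that is either member's reaction energy; free energy is meant at 298.15 K, with each molecule as an ideal gas at 1 atm.

For the reaction energy in electronic energy the calculation returns -15.8 kcal/mol for the isopropoxy member and -10.7 kcal/mol for the cyclopropyl member; the difference comes to 5.1 kcal/mol, and the lower value belongs to the isopropoxy member.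

The reaction energies in free energy are -16.5 kcal/mol (the isopropoxy member) and -11.5 kcal/mol (the cyclopropyl member); the isopropoxy member's reaction energy is the lower of the two, by 5.0 kcal/mol.

On paper, the cyclopropyl member's reaction forwards and the isopropoxy member's backwards add up to an exchange, whose energy is the cyclopropyl member's reaction energy less the isopropoxy member's.

The step from electronic energy to free energy changes the reaction energy of the isopropoxy member by -0.7 kcal/mol and that of the cyclopropyl member by -0.8 kcal/mol; the difference was +5.1 kcal/mol and becomes +5.0 kcal/mol: a change of 0.1 kcal/mol.

From 31 reactions of this class 35 pairs were formed and counted: the median shift of a reaction energy is 0.4 kcal/mol in size, the median change of a difference 0.3 kcal/mol; eight in ten differences change by 0.7 kcal/mol or less; for the 26 pairs that can be ranked in electronic energy, the ranking in free energy is the same in 26, reversed in none and too close to call in none; that count includes this pair.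

Given a further pair from this class, the difference in free energy can be put equal to the one in electronic energy, a rule that is off by 0.7 kcal/mol or less eight times out of ten; the ranking is kept in 26 of 26 ranked pairs; the 0.3 kcal/mol of a difference compares with 0.4 kcal/mol for a reaction energy on its own: larger, though not double; the counts compare one setting with the other and give no verdict on the harmonic treatment.

In this pair the difference changes by 0.1 kcal/mol, within the rule's 0.7 kcal/mol; in electronic energy as in free energy, the lower reaction energy belongs to the isopropoxy member.

How often such an estimate holds was counted on some computed cases of the class; for further cases it may hold less often.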